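`[Pd+:5]<-1([CH2:3][CH2:1]c2c(O[C@H](c3ccc(cc3)F)CCn3cncc3)c(Cl)ccc2)<-[P:2](c2ccccc2)(CCC[P:6]1(c1ccccc1)c1ccccc1)c1ccccc1`

Our organic partner is an ethyl chain sitting on Pd5 through its end carbon, C3, with C1 next along and an aryl ring hanging from C1. That ring carries an ether oxygen on the carbon beside the chain and a chlorine one carbon further round, and the oxygen leads to a stereocentre bearing a fluorophenyl group and a two-carbon arm that ends on a nitrogen of an imidazole. We put the whole step on the board: `[Pd+:5]<-1([CH2:3][CH2:1]c2c(O[C@H](c3ccc(cc3)F)CCn3cncc3)c(Cl)ccc2)<-[P:2](c2ccccc2)(CCC[P:6]1(c1ccccc1)c1ccccc1)c1ccccc1>>[PdH+:5]<-1<-2(<-[CH:1](c3cccc(Cl)c3O[C@@H](CCn3cncc3)c3ccc(cc3)F)=[CH2:3]1)<-[P:2](c1ccccc1)(c1ccccc1)CCC[P:6]2(c1ccccc1)c1ccccc1`. Both energies and geometries are those of the neural network potential OrbMol v2. Now we read the metal. In the starting complex Pd5 carries bis(diphenylphosphino)propane; its three-carbon tether forms a six-membered ring with P2, P6 and Pd5. What happens here is the loss of a beta hydrogen from a cationic palladium alkyl to the metal. By the drawing, Pd5-H1 forms, and C1-H1 breaks; C1 joins Pd5 as part of the bound alkene. The ether arm, the imidazole and the fluorophenyl group stay outside these changes in the drawing, and both phosphorus atoms keep their pairs of phenyl groups. Three matters stay open on the board, and we ask them in turn. What does the start look like around H1, beyond the drawn bonds? At the start H1 and C1 are held by Pd5 in an agostic contact, which the drawing omits. Which atoms face each other across the metal in the two forms? At the start C3 stands across Pd5 from P6, at the end the former H1 from P2; rearranged forms were left out. And what accompanies the charge written on Pd5? The complex is a singly charged cation, taken without a counterion. Now we walk the three points, taking the moving hydrogen first. C1-H1 is 1.20 Å in the first minimum and 1.67 Å in the transition state, while Pd5-H1 goes from 1.59 Å at the saddle point to 1.56 Å in the second minimum. Next come the carbons on the metal. Pd5-C1 is 2.33 Å in the first minimum and 2.29 Å at the saddle point, and in the first minimum Pd5-C3 is 2.03 Å, at the transition state 2.15 Å, in the second minimum 2.31 Å. Inside the chain, we follow the carbon pair that ends as the alkene. C3-C1 runs from 1.49 Å through 1.41 Å at the saddle point to 1.36 Å. Last come the two phosphorus atoms, each on its own course. Pd5-P2 goes from 2.26 Å through 2.33 Å at the saddle to 2.37 Å, and Pd5-P6 moves from 2.35 Å through 2.29 Å in the transition structure to 2.25 Å. Then we turn to the energies. OrbMol v2 was fitted to ωB97M-V/def2-TZVPD; a small network trained at this level on like steps corrected the electronic energies. Electronic energies hold no zero-point energy, while a hydrogen moves in this step. Numbers mean gas-phase electronic energy, measured from the first minimum, except where stated. We read off a climb of 3.7 kcal/mol in electronic energy to the saddle point and a free energy barrier of 3.4 kcal/mol at 298 K and one atmosphere (Grimme's treatment of low modes). A single initial conformer stands behind the barrier. Counted from the start, the final form is 1.1 kcal/mol higher in electronic energy, and the free energy of the step at 298 K comes to 1.4 kcal/mol. The thermal terms were taken from the uncorrected potential. In one direction, forward or back, the barrier lies near the method's error. Only this one step of the cycle was calculated.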